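`CC(C)(C)O[C@@H:5]1[C:8](C)=[CH:4][O:7]1`

A tert-butoxy group sits on C5 and a methyl group sits on C8, while C4 carries one hydrogen, and C5 also carries one hydrogen, in the reaction as drawn: `CC(C)(C)O[C@@H:5]1[C:8](C)=[CH:4][O:7]1>>CC(C)(C)O/[CH:5]=[C:8](\C)[CH:4]=[O:7]`. The ring on the left has four atoms: O7, C4, C8 and C5. So C5 bears two oxygens, the ring oxygen O7 and the oxygen of the tert-butoxy group. C4 and C8 share the ring's double bond.

The step drawn here, read from left to right, is a four-electron ring opening of a 2H-oxete.

Reading the two sides against each other: O7-C5 breaks, and it is the only bond that breaks. O7-C4 rises to a double bond. C8-C5 rises to a double bond. C4-C8 drops to a single bond. The tert-butoxy group stays on C5 and the methyl group stays on C8.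

The saddle point and the minima on both sides were optimised at B3LYP-D3(BJ)/def2-SVP. Every other level here is a single point on those geometries. How high is the barrier at each level? What does the reaction energy come to at each level? How far do the numbers differ from level to level?

For these notes, energies are given in electronic energy at B3LYP-D3(BJ)/def2-SVP in the gas phase, unless something else is named, and a barrier is counted from the reactant at its lowest located minimum. The ring opening starts from an 11.3 kcal/mol barrier in electronic energy above the reactant at its lowest located minimum at B3LYP-D3(BJ)/def2-SVP in the gas phase. The first single point gives a 9.3 kcal/mol barrier in electronic energy above the reactant at its lowest located minimum at B3LYP-D3(BJ)/def2-TZVP//B3LYP-D3(BJ)/def2-SVP in the gas phase. The next two levels share a functional and differ in basis set. One of the pair has a 17.8 kcal/mol barrier in electronic energy above the reactant at its lowest located minimum at M06-2X/6-31G(d)//B3LYP-D3(BJ)/def2-SVP in the gas phase. Its partner has a 16.5 kcal/mol barrier in electronic energy above the reactant at its lowest located minimum at M06-2X/def2-TZVP//B3LYP-D3(BJ)/def2-SVP in the gas phase. The last two levels each bring a functional of their own. The first of these has a 12.9 kcal/mol barrier in electronic energy above the reactant at its lowest located minimum at PBE0-D3(BJ)/def2-TZVP//B3LYP-D3(BJ)/def2-SVP in the gas phase. The second has a 13.7 kcal/mol barrier in electronic energy above the reactant at its lowest located minimum at ωB97X-D/def2-TZVP//B3LYP-D3(BJ)/def2-SVP in the gas phase.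

Now the two ends of the step, in the same order of levels. The geometry's own level has a reaction energy in electronic energy between the separate, relaxed molecules of the two sides at B3LYP-D3(BJ)/def2-SVP in the gas phase that comes to -31.7 kcal/mol. The first single point has a reaction energy in electronic energy between the separate, relaxed molecules of the two sides at B3LYP-D3(BJ)/def2-TZVP//B3LYP-D3(BJ)/def2-SVP in the gas phase that comes to -33.4 kcal/mol. The pair sharing a functional has a reaction energy in electronic energy between the separate, relaxed molecules of the two sides at M06-2X/6-31G(d)//B3LYP-D3(BJ)/def2-SVP in the gas phase that comes to -26.3 kcal/mol. Its partner has a reaction energy in electronic energy between the separate, relaxed molecules of the two sides at M06-2X/def2-TZVP//B3LYP-D3(BJ)/def2-SVP in the gas phase that comes to -27.6 kcal/mol. Next stands a reaction energy in electronic energy between the separate, relaxed molecules of the two sides at PBE0-D3(BJ)/def2-TZVP//B3LYP-D3(BJ)/def2-SVP in the gas phase that comes to -28.1 kcal/mol. The list closes with a reaction energy in electronic energy between the separate, relaxed molecules of the two sides at ωB97X-D/def2-TZVP//B3LYP-D3(BJ)/def2-SVP in the gas phase that comes to -28.8 kcal/mol.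

Back to the barrier, this time as shifts against the geometry's own level, taken in that same order. For the first single point, going from B3LYP-D3(BJ)/def2-SVP to B3LYP-D3(BJ)/def2-TZVP//B3LYP-D3(BJ)/def2-SVP, in electronic energy in the gas phase, lowers the barrier, counted from the reactant at its lowest located minimum, by 2.0 kcal/mol. For the pair, going from B3LYP-D3(BJ)/def2-SVP to M06-2X/6-31G(d)//B3LYP-D3(BJ)/def2-SVP, in electronic energy in the gas phase, raises the barrier, counted from the reactant at its lowest located minimum, by 6.5 kcal/mol. Its partner: going from B3LYP-D3(BJ)/def2-SVP to M06-2X/def2-TZVP//B3LYP-D3(BJ)/def2-SVP, in electronic energy in the gas phase, raises the barrier, counted from the reactant at its lowest located minimum, by 5.3 kcal/mol. Of the last two levels, going from B3LYP-D3(BJ)/def2-SVP to PBE0-D3(BJ)/def2-TZVP//B3LYP-D3(BJ)/def2-SVP, in electronic energy in the gas phase, raises the barrier, counted from the reactant at its lowest located minimum, by 1.6 kcal/mol. And finally, going from B3LYP-D3(BJ)/def2-SVP to ωB97X-D/def2-TZVP//B3LYP-D3(BJ)/def2-SVP, in electronic energy in the gas phase, raises the barrier, counted from the reactant at its lowest located minimum, by 2.4 kcal/mol.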